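The forecaster saw the drawn structures and the bonds that change, and it saw no number from the calculation. Let us stay with that drawing for a while before we look at anything else. We put it on the board: `CCOC(=O)c1cnn2c1ncc(C(=O)OCC)[c:5]2[O-:7].Fc1ccc([CH2:4][Br:6])cc1>>CCOC(=O)c1cnn2c1ncc(C(=O)OCC)[c:5]2[O:7][CH2:4]c1ccc(F)cc1.[Br-:6]`

We read the left side together. In the substrate, the ring carbon C5 carries O7, and O7 bears the formal negative charge. Two ester groups stand on the fused ring system. In the fluorobenzyl bromide, C4 is the methylene carbon that joins the fluorinated ring to Br6. On the right side, O7 is bonded to C4 and Br6 is a bromide ion. So O7-C4 forms and C4-Br6 breaks.

What happens here is an SN2 attack on an alkyl halide by an aryloxide.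

The forecaster pictured O7 attacking C4 from the side opposite Br6. It reasoned that O7 should be a weak nucleophile for an oxygen anion, with its charge spread through the fused ring and into both ester groups. That spread should raise the intrinsic barrier. The ring on C4 should help, and bromide should be a very good leaving group. The forecaster reasoned that the anion should gain less from its attraction to the bromide than it must pay to localise charge on O7. It expected the transition state to lie above the separate partners in electronic energy. The forecaster argued that joining two species into one should add a further cost in free energy. For the geometry, the forecaster reasoned that a weak nucleophile should leave C4-Br6 stretched and O7-C4 long at the saddle point.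

Now we open the calculation. The source of energies and geometries is OrbMol v2 (a neural network potential). Throughout, the zero is the separate molecules, with gas-phase free energy (298 K, 1 atm, low modes treated after Grimme), except where stated.

How high does the saddle point stand? The calculation yields a 22.8 kcal/mol barrier. The blind forecast of 15.0 kcal/mol for the barrier ended up 7.8 kcal/mol too low. For the two sides of the step we note a reaction energy of 26.3 kcal/mol, between the isolated, relaxed molecules of both sides. A single initial conformer underlies the barrier.

We turn to the bonds. For what comes next, the charges and the Wiberg bond orders are from GFN2-xTB.

Now the new bond, O7-C4. On the board goes O7-C4 measuring 1.88 Å at the transition state. The forecast of 2.00 Å for O7-C4 ended up 0.12 Å too long. On the right of the drawing we write O7-C4 measuring 1.47 Å in the path's last minimum.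

Around O7 we record a bond order of 0.40 for O7-C4 in the transition structure, beside a bond order of 1.39 for C5-O7.

Next, the two reactants. The substrate has given up charge at the transition state, and the fluorobenzyl bromide has taken up charge at the saddle point.

That leaves the bond to bromine. Its computed strength at the saddle point is a bond order of 0.35 for C4-Br6 in the transition structure. For its length, the left of the drawing has C4-Br6 at 1.97 Å at the start of the path. The computed saddle point has C4-Br6 at 2.71 Å at the saddle. The forecast of 2.41 Å for C4-Br6 proved 0.30 Å too short. The potential stands in for ωB97M-V in def2-TZVPD.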